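Two bonds form in `COC(=O)[CH:8]=[N+:7]=[N-:4].c1cncc(C[C:3]#[CH:9])c1>>COC(=O)[C@H:8]1[N:7]=[N:4][CH:9]=[C:3]1Cc1cccnc1`: C8-C3 and N4-C9. No bond is drawn as breaking; the remaining change lies in bonds that stay. C8-N7 drops to a single bond. C3-C9, the triple bond of `C#CCc1cccnc1`, ends as the double bond of the new ring. N7-N4 is drawn double on both sides of the arrow. In the diazo compound `COC(=O)[CH:8]=[N+:7]=[N-:4]`, C8 carries the ester group and a hydrogen, and the chain C8, N7, N4 offers its two ends, C8 and N4, to the two carbons of the triple bond. The product `COC(=O)[C@H]1N=NC=C1Cc1cccnc1` holds a five-membered ring of three carbons and two nitrogens.

The two carbons of the triple bond are not alike. C3 bears the methylene group that leads to the pyridine ring, and C9 bears a hydrogen. The two ends can therefore pair in two ways. If C8 meets C9 and N4 meets C3, the reaction is `COC(=O)[CH:8]=[N+:7]=[N-:4].c1cncc(C[C:3]#[CH:9])c1>>COC(=O)[C@H:8]1[N:7]=[N:4][C:3](Cc2cccnc2)=[CH:9]1`, with C8-C9 and N4-C3 as the new bonds. Its product `COC(=O)[C@@H:8]1[CH:9]=[C:3](Cc2cccnc2)[N:4]=[N:7]1` has the same five ring atoms in another sequence, with the methylene group on the carbon bonded to N4. In that path too, C8-N7 drops to a single bond, and C9-C3 ends as a ring double bond. The path that joins C3 to C8 goes by the name substituted carbon at carbon; the path that joins C3 to N4 goes by the name substituted carbon at nitrogen. What barrier does each path show, counted from the same separated molecules? And is there a gap between them large enough to name one path over the other?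

In both transition states the reacting atoms form a ring of five atoms, and the carbonyl group on C8 is s-trans. Progress along each path is told here through bonds, and bond orders are Wiberg bond orders in the IAO basis, at B3LYP-D3(BJ)/def2-SVP. How far have C8-C3 and N4-C9 come at the transition state of the substituted carbon at carbon path? C8-C3 has made 30% of its change in bond order at the transition state of the substituted carbon at carbon path, and N4-C9 has made 29% of its change in bond order. C8-C3 and N4-C9 are about equally far along at the transition state of the substituted carbon at carbon path. The same question goes to C8-C9 and N4-C3 on the other path. C8-C9 has made 32% of its change in bond order at the transition state of the substituted carbon at nitrogen path, and N4-C3 has made 26% of its change in bond order.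

With both transition states in view, the question of height comes next. Here the level is ωB97M-V/def2-TZVP//B3LYP-D3(BJ)/def2-SVP in the gas phase, energies are told in electronic energy and a barrier is measured from the separated molecules, save where something else is named. In the calculation, the barrier in electronic energy above the separated molecules at ωB97M-V/def2-TZVP//B3LYP-D3(BJ)/def2-SVP in the gas phase on the substituted carbon at nitrogen path, 17.7 kcal/mol, and that on the substituted carbon at carbon path, 17.5 kcal/mol, are about the same. Put as one gap, the barrier in electronic energy above the separated molecules at ωB97M-V/def2-TZVP//B3LYP-D3(BJ)/def2-SVP in the gas phase of the substituted carbon at carbon path and that of the substituted carbon at nitrogen path lie 0.2 kcal/mol apart, which counts as about the same. For the fork set out above, the substituted carbon at carbon path and the substituted carbon at nitrogen path lie too close to name a winner.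

What do the two ring products come to against the starting molecules? The reaction energy in electronic energy between the separate, relaxed molecules of the two sides at ωB97M-V/def2-TZVP//B3LYP-D3(BJ)/def2-SVP in the gas phase on the substituted carbon at nitrogen path, -49.2 kcal/mol, and that on the substituted carbon at carbon path, -50.1 kcal/mol, are about the same.

How far along the path does each transition state stand? The mean share of their change in bond order that the two forming bonds have made at the transition state of the substituted carbon at nitrogen path, 29%, and that at the transition state of the substituted carbon at carbon path, 29%, are about the same. As for the place on the path, the transition state is early in both paths. What of the balance between the two new bonds within each transition state? Here the synchronicity at the transition state of the substituted carbon at carbon path, 0.98, is larger than that at the transition state of the substituted carbon at nitrogen path, 0.90. The geometries' own method gives a second pair of barriers, in which the barrier in electronic energy above the separated molecules at B3LYP-D3(BJ)/def2-SVP in the gas phase on the substituted carbon at nitrogen path, 12.4 kcal/mol, and that on the substituted carbon at carbon path, 12.0 kcal/mol, are about the same.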